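How far, and which way, is the barrier of this step corrected, and what margin do I keep on a further step of its kind?

Let us start with the groups around the reacting atoms, as the drawing gives them: `C/[N:3]=[C:9](\O)[C:7](=O)[NH:6]O>>C[N:3]1[C:7](=O)[C:9]1(O)[NH:6]O`. The class of this step gathers steps that start from one molecule, drawn from a public data set and recomputed at one level, in each of which, as here, two carbon-nitrogen bonds form, a carbon-nitrogen bond breaks and a carbon-nitrogen double bond becomes a single bond. Membership goes by the changing bonds and by which of them share an atom, not by what else the molecule bears; the largest member has 10 non-hydrogen atoms.

The reactant, `C/[N:3]=[C:9](\O)[C:7](=O)[NH:6]O`, is an open chain. N3 carries a methyl group and is double-bonded to C9. C9 bears a hydroxy group and is joined to C7, the carbon of a carbonyl group. C7 is joined in turn to N6, which bears one hydrogen and a hydroxy group of its own.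

In this step N6-C7 breaks and N6-C9 forms. C7-N3 forms in the same step, and C9-N3 drops to a single bond. At the saddle point the reacting atoms form a ring of four atoms.

The product, `C[N:3]1[C:7](=O)[C:9]1(O)[NH:6]O`, holds a new three-membered ring of N3, C7 and C9. C7 is now a ring carbon with its carbonyl oxygen, N3 a ring nitrogen with its methyl group, and C9 a ring carbon that bears both the hydroxy group and N6.

In this class one molecule passes through the saddle point; its barriers here are measured from the minimum at the reactant end of the path, at B3LYP-D3(BJ)/def2-SVP, gas phase, on that level's own geometries and harmonic frequencies. Vibrations keep half a quantum each even at absolute zero: the zero-point energy; its change on the way to the saddle point goes into the barrier. -3.5 kcal/mol: that is the correction of this step, whose barrier is 88.0 kcal/mol in electronic energy and 84.5 kcal/mol with zero-point energy. Counted over 97 of the class's steps, the correction has a median of -1.9 kcal/mol; the middle four fifths reach from -3.4 kcal/mol to -1.0 kcal/mol; the step told here lies under that range. With only the electronic barrier of a further step in hand: take off 1.9 kcal/mol, keep 1.5 kcal/mol as margin; at least four of five counted steps lay inside. On this step the rule predicts 86.1 kcal/mol, the calculation finds 84.5 kcal/mol, 1.6 kcal/mol away, outside the margin.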